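What bonds have to change in `[H]/N=[CH:6]\[C:4](=[O:7])[N:8](C)CC>>[O+:7]#[C-:4].[H]/N=[CH:6]\[N:8](C)CC`, and where does the barrier of this step stand among those of its class?

N8-C6 has to be made, and C4-C6 and N8-C4 have to be broken, while C4-O7 is drawn as a double bond in the reactant and as a triple bond in the product. By its class are meant the steps of two public data sets, computed anew, that share its pattern of bonds formed, broken and changed in order between the same elements.

Now let us look at what sits on these atoms. The reactant is an amide with an imine carbon on its carbonyl carbon. C4 is that carbonyl carbon: it carries O7 as the carbonyl oxygen, N8 as the amide nitrogen, and C6 as its carbon neighbour. C6 is the imine carbon: it bears one hydrogen and a double bond to an unlabelled nitrogen, and that nitrogen bears a hydrogen of its own. N8 carries a methyl group and an ethyl group, and both groups stay on N8 throughout the step. The reactant has no ring as drawn, and neither product has one.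

Look closely at C4. Both of the bonds that break end at this atom, and of its three neighbours C4 keeps O7 alone. The bond that forms joins the two atoms that C4 gives up, so C4, C6 and N8 are the three atoms of the ring of the reacting atoms at the saddle point, and C4-O7 is the changing bond that lies outside it.

One molecule gives two. The first is carbon monoxide, made of C4 and O7 alone, drawn with a negative charge on C4 and a positive charge on O7. The second is a formamidine, whose new bond is N8-C6: C6 now bears N8 in the place of C4, beside its hydrogen and its imine nitrogen.

Gas phase, electronic energies, barriers from the minimum at the reactant end of the path; the geometries come from B3LYP-D3(BJ)/def2-SVP. +1.1 kcal/mol: by so much this step's barrier moves from M06-2X/def2-TZVP, 77.9 kcal/mol, to ωB97M-V/def2-TZVP, 79.0 kcal/mol. Eight of ten of the 58 steps of its class computed alike show a move between -0.9 kcal/mol and +0.8 kcal/mol, with a median of +0.1 kcal/mol: this step lies over the upper end of that span. The class's median move, +0.1 kcal/mol, is small: what counts on a next step of this class computed alike is the allowance: the barrier at M06-2X/def2-TZVP with the median added came within 1.0 kcal/mol of the barrier at ωB97M-V/def2-TZVP in eight of ten or more of these steps. This step's own sum, 78.0 kcal/mol, misses its barrier at ωB97M-V/def2-TZVP by 1.0 kcal/mol: within the allowance; that allowance is the span's longer side: a step can lie beyond the nearer end of the span and within the allowance; with nothing added the two barriers lie 1.1 kcal/mol apart; this step is itself among the 58 steps counted.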